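`O=[C:1]=[C:3](Br)Br.C[C:9]#[CH:8]>>C[C:9]1=[CH:8][C:3](Br)(Br)[C:1]1=O`

`CO[C:3](OC)=[C:1]=O.C[C:9]#[CH:8]>>CO[C:3]1(OC)[C:1](=O)[C:9](C)=[CH:8]1`

The pair shown is made of two reactions of a single class: from left to right as drawn, a [2+2] cycloaddition of a ketene with an alkyne to a cyclobutenone each time.

Both reactions have the same alkyne on the left-hand side, its terminal carbon C8 bearing hydrogen and its inner carbon C9 bearing a methyl group. Beside it stands a ketene in each case, in which C1 is the carbon that carries oxygen and C3 the carbon double-bonded to C1. On the right-hand side stands a single molecule, the cyclobutenone, whose ring runs through C1, C3, C8 and C9. Two bonds form, the same in both reactions: C3-C8 and C1-C9. C3-C1, double on the left-hand side, drops to a single bond, and C9-C8, triple on the left-hand side, is a double bond on the right-hand side. No pair of atoms bonded on the left-hand side is parted on the right-hand side. The one change from member to member lies in the substituents on C3: the bromo member carries two bromine atoms there, the methoxy member two methoxy groups, each joined through its oxygen. On both sides of each reaction these groups stand directly on C3, an atom whose bonds change; in the cyclobutenone, C3 lies in the ring between C1 and C8.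

The same structures, those optimised in the gas phase, are used in both media; only the medium changes; the reaction energies stay electronic and at B3LYP-D3(BJ)/def2-SVP; a reaction energy is, for both members, the difference between the separate, relaxed molecules of the two sides, left-hand side subtracted from right-hand side; lower means more negative or less positive, and a lower member is named only where the two differ by more than 1.0 kcal/mol.

In the gas phase, -54.4 kcal/mol is computed as the reaction energy of the bromo member, -59.7 kcal/mol as that of the methoxy member; the two differ by 5.3 kcal/mol, with the methoxy member the lower.

In a conductor-like polarizable continuum model of toluene the reaction energy of the bromo member is -55.0 kcal/mol and that of the methoxy member -59.6 kcal/mol: a difference of 4.6 kcal/mol, and the methoxy member lies lower.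

The difference, the methoxy member's reaction energy less the bromo member's, is itself a reaction energy: that of a formal exchange, the methoxy member's reaction run forwards and the bromo member's run backwards.

The step from the gas phase to the conductor-like model of toluene changes the reaction energy of the bromo member by -0.6 kcal/mol and that of the methoxy member by +0.1 kcal/mol; with its sign, the difference is -5.3 kcal/mol before and -4.6 kcal/mol after the change, 0.7 kcal/mol apart.

From 55 reactions of this class 63 pairs were formed and counted: 0.3 kcal/mol is the median size of a difference's change, 0.5 kcal/mol that of a reaction energy's shift; in eight pairs out of ten the change is 0.9 kcal/mol or less; for the 57 pairs that can be ranked in the gas phase, the ranking in the conductor-like model of toluene is the same in 54, reversed in none and too close to call in 3; this pair was itself counted.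

Looking ahead to the next pair of this class, the difference in the gas phase serves as the estimate in the conductor-like model of toluene, to within 0.9 kcal/mol eight times out of ten; of the 57 ranked pairs the ranking survives in 54; the 0.3 kcal/mol of a difference compares with 0.5 kcal/mol for a reaction energy on its own: larger, though not double; what is measured is the change of medium, not the error of the continuum model.

The rule, applied to this pair, misses by 0.7 kcal/mol, within the 0.9 kcal/mol allowed; the methoxy member stays the lower member, in the gas phase and in the conductor-like model of toluene.

How often such an estimate holds was counted on some computed cases of the class; for further cases it may hold less often.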